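The reactant side as drawn is a single chain, `[H]/N=C(\N)[CH:2]([C-:1]=[NH2+:4])[C:9](=C)O`: a central carbon bearing one hydrogen carries an amidine group, an enol group with a terminal methylene, and a carbon with a formal negative charge that is doubly bonded to a cationic amino nitrogen. The product side is `[H]/N=C(N)/[CH:2]=[C:1](\[C:9](=C)O)[NH2:4]`. In the step C9-C1 forms and C9-C2 breaks; the enol group changes its point of attachment.

Atom by atom, the IAO charge, at B3LYP-D3(BJ)/def2-SVP, in e at the reactant end of the path, then at the transition state, then at the product end: N4 -0.32, -0.45, -0.49; C1 -0.16, -0.10, 0.08; C9 0.23, 0.25, 0.20; C2 -0.18, -0.09, -0.21. N4 is the nitrogen drawn with a formal positive charge in the reactant and as a neutral amino group in the product, and the largest shift toward negative charge among the labelled atoms on the way to the transition state is N4's: 0.13 e. N4 is bonded to C1 and sits next to the C9-C1 bond.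

Bond by bond, the Wiberg order (IAO basis, at B3LYP-D3(BJ)/def2-SVP) at the reactant end of the path, the transition state, the product end: C9-C1 0.02, 0.61, 1.02; C9-C2 0.95, 0.54, 0.01; C1-N4 1.73, 1.21, 1.10; C1-C2 1.03, 1.30, 1.71. C9 is the enol carbon that holds the hydroxyl group and the methylene end, C1 is the carbon drawn with the negative charge, and C2 is the central carbon with the amidine group beside it. In the calculation, of the bonds that form or break, C9-C1, which forms, has come furthest at the transition state, 59% of its change in bond order, and C9-C2, which breaks, least, 43%. Over the bonds that form or break (C9-C1 and C9-C2), and not over those that only change their order, the synchronicity at the transition state comes to 0.84; at 1 all of them would have gone through the same share of their change in bond order. C9, C1 and C2 form a three-membered ring at the transition state, while N4 lies outside that ring. C9-C2 and C9-C1 make up 52% and 48% of the stretching of the two forming and breaking bonds in the transition state's imaginary mode (553i cm-1): about even shares. For the passage of the enol group across the C1-C2 bond the calculation gives a 45.8 kcal/mol barrier in electronic energy above the minimum at the reactant end of the path at ωB97M-V/def2-TZVP//B3LYP-D3(BJ)/def2-SVP in the gas phase.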